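`C[N+:2](=[CH2:5])[N-:7]C(=O)C(F)(F)F.Fc1c(F)c(F)c([C:6]#[CH:8])c(F)c1F`

Both reactions start from the same alkyne, `[CH:8]#[C:6]c1c(F)c(F)c(F)c(F)c1F`, with C6 bearing the pentafluorophenyl ring and C8 the terminal hydrogen. Both partners share one core as well: a methylene carbon, C5, double-bonded to N2, which bears a methyl group, and a negatively charged N7, bonded to N2 and to a carbonyl carbon. The trifluoromethyl member reacts as `C[N+:2](=[CH2:5])[N-:7]C(=O)C(F)(F)F.Fc1c(F)c(F)c([C:6]#[CH:8])c(F)c1F>>C[N:2]1[CH2:5][CH:8]=[C:6](c2c(F)c(F)c(F)c(F)c2F)[N:7]1C(=O)C(F)(F)F`. Two bonds form, C5-C8 and N7-C6, while C5-N2 drops to a single bond and C6-C8 drops from a triple to a double bond. The product holds a five-membered ring.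

What differs is the group on the carbonyl carbon: trifluoromethyl in one partner, methoxy in the other, `[CH2:5]=[N+:2](C)[N-:7]C(=O)OC`. The carbonyl carbon sits next to N7, which gains a bond. The changed group stands on that neighbour, on no reacting atom itself.

What does a change in this position do to the barrier? Energies are given in electronic energy at ωB97M-V/def2-TZVP//B3LYP-D3(BJ)/def2-SVP in the gas phase and a barrier is counted from the separated molecules, unless something else is named. In the calculation, from the methoxy member to the trifluoromethyl member the barrier in electronic energy above the separated molecules at ωB97M-V/def2-TZVP//B3LYP-D3(BJ)/def2-SVP in the gas phase goes up by 2.8 kcal/mol, from 5.5 kcal/mol to 8.3 kcal/mol.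

What do the two transition states look like? The bond orders are of Wiberg's kind, in the IAO basis and the charges are IAO charges, at B3LYP-D3(BJ)/def2-SVP. The transition state is early in both members.

The changed group stands beside N7. The bond to ask about next is N7-C6, set against C5-C8. Which of the two has come further in each member? At the transition state of the trifluoromethyl member, N7-C6 is less advanced than C5-C8, and at the transition state of the methoxy member, N7-C6 is less advanced than C5-C8.

How do the members compare in the progress of each bond, and in the charges on N7 and C8? The two members are about the same in the share of its change in bond order that C5-C8 has made, the share of its change in bond order that N7-C6 has made, the charge on N7 and the charge on C8, all at the transition state.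

What of the other two reacting atoms? On the methylene end, the charge on C5 at the transition state of the trifluoromethyl member, -0.15 e, is more positive than that at the transition state of the methoxy member, -0.18 e. On the alkyne carbon that bears the ring, the charge on C6 at the transition state of the methoxy member, -0.02 e, is more negative than that at the transition state of the trifluoromethyl member, 0.01 e.

Where does the step end, once the ring is closed? The reaction energy in electronic energy between the separate, relaxed molecules of the two sides at ωB97M-V/def2-TZVP//B3LYP-D3(BJ)/def2-SVP in the gas phase for the methoxy member, -63.3 kcal/mol, is lower than that for the trifluoromethyl member, -59.4 kcal/mol.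

And how do the two barriers stand at the level used for the geometries? The barrier in electronic energy above the separated molecules at B3LYP-D3(BJ)/def2-SVP in the gas phase for the methoxy member, -2.5 kcal/mol, is lower than that for the trifluoromethyl member, -0.2 kcal/mol.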